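In `[O-:1][N+:9]#[C:8]Cl` the carbon C8 bears a chlorine atom and is triply bonded to N9, which carries a formal positive charge; the terminal O1 carries the negative one. In `[CH2:3]=[CH:4]COC` the double bond C3-C4 has an unsubstituted methylene end, C3, while C4 bears the methoxymethyl group.

What has to happen for these two to become `COC[C@@H:4]1[CH2:3][C:8](Cl)=[N:9][O:1]1`? C8-C3 forms and O1-C4 forms. C8-N9 drops to a double bond and C3-C4 drops to a single bond. The product is a five-membered ring in which the chlorine stays on C8 and the methoxymethyl group sits on the carbon next to oxygen. At the saddle point the reacting atoms form a ring of five atoms.

How high is the barrier of this step? The question needs a convention before it can take a number: unless something else is named, an energy here is an electronic energy at ωB97M-V/def2-TZVP on geometries from B3LYP-D3(BJ)/def2-SVP in the gas phase, and a barrier is counted from the separated molecules. With that settled, the cycloaddition has a barrier of 9.0 kcal/mol in electronic energy above the separated molecules at ωB97M-V/def2-TZVP//B3LYP-D3(BJ)/def2-SVP in the gas phase.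

From where else can the same saddle point be counted? Two molecules that meet offer a second place to start the count. The calculation finds a barrier of 12.9 kcal/mol in electronic energy above the complex of the two partners at ωB97M-V/def2-TZVP//B3LYP-D3(BJ)/def2-SVP in the gas phase.

How far apart do the two starting points lie at the level of the geometries themselves? There, counted from the complex of the two partners the barrier in electronic energy at B3LYP-D3(BJ)/def2-SVP in the gas phase is 6.6 kcal/mol higher than counted from the separated molecules. The depth of the complex is no sharp number here: in a double-zeta basis close partners borrow each other's basis functions, and that lowers both the complex and the transition state by a few kcal/mol against the separated molecules.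

What do other levels make of the same geometries? Set side by side, on the geometries optimised at B3LYP-D3(BJ)/def2-SVP, the saddle point's and those of the minima on both sides, the barrier in electronic energy above the separated molecules in the gas phase comes to 3.8 kcal/mol at B3LYP-D3(BJ)/def2-SVP, 7.3 kcal/mol at B3LYP/6-31G(d), 1.2 kcal/mol at B3LYP-D3(BJ)/6-31G(d), 6.6 kcal/mol at PBE0-D3(BJ)/def2-TZVP and 9.0 kcal/mol at ωB97M-V/def2-TZVP.

How does each stand against the geometry's own level? For the first, in electronic energy in the gas phase, the change from B3LYP-D3(BJ)/def2-SVP to B3LYP/6-31G(d)//B3LYP-D3(BJ)/def2-SVP raises the barrier, counted from the separated molecules, by 3.5 kcal/mol. With the correction kept, in electronic energy in the gas phase, the change from B3LYP-D3(BJ)/def2-SVP to B3LYP-D3(BJ)/6-31G(d)//B3LYP-D3(BJ)/def2-SVP lowers the barrier, counted from the separated molecules, by 2.5 kcal/mol. For the third, in electronic energy in the gas phase, the change from B3LYP-D3(BJ)/def2-SVP to PBE0-D3(BJ)/def2-TZVP//B3LYP-D3(BJ)/def2-SVP raises the barrier, counted from the separated molecules, by 2.8 kcal/mol.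

What does a surrounding medium do to the number? For one model of acetonitrile, going from the gas phase to a conductor-like polarizable continuum model of acetonitrile at B3LYP-D3(BJ)/def2-SVP, in electronic energy, raises the barrier, counted from the separated molecules, by 1.9 kcal/mol. For the other, going from the gas phase to the SMD (solvation model based on density) continuum model of acetonitrile at B3LYP-D3(BJ)/def2-SVP, in electronic energy, moves the barrier, counted from the separated molecules, by 0.9 kcal/mol, which counts as about the same. Toluene comes in the same two models: going from the gas phase to a conductor-like polarizable continuum model of toluene at B3LYP-D3(BJ)/def2-SVP, in electronic energy, moves the barrier, counted from the separated molecules, by 1.0 kcal/mol, which counts as about the same. Finally, going from the gas phase to the SMD (solvation model based on density) continuum model of toluene at B3LYP-D3(BJ)/def2-SVP, in electronic energy, moves the barrier, counted from the separated molecules, by 0.6 kcal/mol, which counts as about the same.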